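I look at the drawing: `N([C@H]1CC(Oc2c1cc(F)cc2)(C)C)C(=O)N(c1[c:7]cccc1OC)C[CH:8]=[CH2:6]>>[C@H]1(c2cc(ccc2OC(C)(C)C1)F)NC(=O)N1c2[c:7]([CH2:6][CH:8]C1)cccc2OC`. C7 is a ring carbon with an open valence and no hydrogen. Its neighbour in the ring carries a nitrogen, and the next ring carbon along carries the methoxy group. That nitrogen holds two further groups: the carbonyl of the urea and the allyl group. The allyl methylene links the nitrogen to C8. C8 is double-bonded to C6, the terminal methylene. In kind, the step is an attack of an aryl radical on an allyl group that closes a six-membered ring. I trace the link between the two reacting ends: C7, its neighbour, the nitrogen, the methylene, C8, C6. C6-C7 forms. C6-C8 turns into a single bond. No bond breaks as drawn. In the product C8 carries the open valence. I commit to that reading.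

Now I have two questions about the transition state. How close are C6 and C7 there? How much has the double bond stretched? I take them in turn. The optimised structure shows C6-C7 of length 2.32 Å at the saddle. The same atom pair in the finished ring shows a C6-C7 length of 1.51 Å in the path's last minimum. Next, the other bond. The three pictures give C6-C8 measuring 1.32 Å at the reactant end, a C6-C8 distance of 1.35 Å at the saddle point and a C6-C8 distance of 1.49 Å in the path's last minimum.

Two things remain: how high is the climb, and where does the step finish? Now the energies: gas-phase electronic energy is meant, measured from the minimum on the reactant side. A neural network potential named OrbMol v2 yielded the geometries and energies. For the climb, this step has a barrier of 4.8 kcal/mol. For the finish, I read a reaction energy that comes to -38.6 kcal/mol between the two end minima. The path started from one initial conformer. The potential was trained to match ωB97M-V with def2-TZVPD.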